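`[Br-:6].C1CC[CH:3]([Br:7])CC1`

Question: how high is the barrier for bromide exchange at bromocyclohexane, and what does that figure depend on?

Start with the structures as drawn. The reacting carbon C3 of `C1CC[CH:3]([Br:7])CC1` is a ring member of a six-membered carbocycle. It bears one hydrogen and Br7, and its two other neighbours are ring methylene groups. The partner `[Br-:6]` is a free anion. In the step, written `[Br-:6].C1CC[CH:3]([Br:7])CC1>>C1CC[CH:3]([Br:6])CC1.[Br-:7]`, Br6-C3 forms and C3-Br7 breaks. The product is the same compound as the starting bromide, with the two bromine atoms exchanged.

The forecaster reasoned that two sides identical apart from their labels should leave no energy difference between them. For the climb, the forecaster argued that two ring carbons on C3 would hamper the approach of the anion from the side opposite Br7. It thought that flattening of C3 within the ring would add some torsional cost. The forecaster judged that bromide as nucleophile and as leaving group should keep the exchange comparatively easy. It reasoned that a polar medium would stabilise the localised charge of the free anion above the charge spread over two bromines, and that this should push the barrier up.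

An energy needs its convention: barriers are counted from the separated molecules; the geometries were optimised in that medium too; unless something else is named they are given in electronic energy, in a conductor-like polarizable continuum model of acetonitrile, at ωB97M-V/def2-TZVP//B3LYP-D3(BJ)/ma-def2-SVP (with p functions on hydrogen). For the saddle point the calculation gives a barrier of 21.8 kcal/mol in electronic energy above the separated molecules at ωB97M-V/def2-TZVP//B3LYP-D3(BJ)/ma-def2-SVP (with p functions on hydrogen) in a conductor-like polarizable continuum model of acetonitrile. On the height of this climb, the blind forecast of 22.0 kcal/mol for the barrier in electronic energy above the separated molecules at ωB97M-V/def2-TZVP//B3LYP-D3(BJ)/ma-def2-SVP (with p functions on hydrogen) in a conductor-like polarizable continuum model of acetonitrile lies 0.2 kcal/mol over the calculated value and counts as a hit. The blind forecast of 0.0 kcal/mol for the reaction energy in electronic energy between the separate, relaxed molecules of the two sides at ωB97M-V/def2-TZVP//B3LYP-D3(BJ)/ma-def2-SVP (with p functions on hydrogen) in a conductor-like polarizable continuum model of acetonitrile is exactly the calculated value and counts as a hit.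

Now the kind of energy. Including the vibrational ground level leads to a barrier of 20.7 kcal/mol in electronic energy with zero-point energy above the separated molecules at ωB97M-V/def2-TZVP//B3LYP-D3(BJ)/ma-def2-SVP (with p functions on hydrogen) in a conductor-like polarizable continuum model of acetonitrile. The thermal step beyond that yields a barrier of 20.7 kcal/mol in enthalpy above the separated molecules at ωB97M-V/def2-TZVP//B3LYP-D3(BJ)/ma-def2-SVP (with p functions on hydrogen) in a conductor-like polarizable continuum model of acetonitrile. With the entropy term the same saddle point has a barrier of 27.3 kcal/mol in free energy (harmonic, 1 atm) above the separated molecules at ωB97M-V/def2-TZVP//B3LYP-D3(BJ)/ma-def2-SVP (with p functions on hydrogen) in a conductor-like polarizable continuum model of acetonitrile. Treating the low modes differently, one finds a barrier of 28.0 kcal/mol in free energy (low modes after Grimme, 1 atm) above the separated molecules at ωB97M-V/def2-TZVP//B3LYP-D3(BJ)/ma-def2-SVP (with p functions on hydrogen) in a conductor-like polarizable continuum model of acetonitrile. The standard state of a free energy for dissolved species is a fixed reference concentration of each species, in place of the reference pressure of an ideal gas. Referred to that concentration, the harmonic value is a barrier of 25.4 kcal/mol in free energy (harmonic, 1 M) above the separated molecules at ωB97M-V/def2-TZVP//B3LYP-D3(BJ)/ma-def2-SVP (with p functions on hydrogen) in a conductor-like polarizable continuum model of acetonitrile.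

Finally the starting point of the count. Anion and bromide can form a complex, and from it the computed climb is a barrier of 23.7 kcal/mol in electronic energy above the complex of the two partners at ωB97M-V/def2-TZVP//B3LYP-D3(BJ)/ma-def2-SVP (with p functions on hydrogen) in a conductor-like polarizable continuum model of acetonitrile. In free energy this second zero gives a barrier of 24.6 kcal/mol in free energy (harmonic, 1 M) above the complex of the two partners at ωB97M-V/def2-TZVP//B3LYP-D3(BJ)/ma-def2-SVP (with p functions on hydrogen) in a conductor-like polarizable continuum model of acetonitrile. At the level of the geometries, counted from the complex of the two partners the barrier in electronic energy at B3LYP-D3(BJ)/ma-def2-SVP (with p functions on hydrogen) in a conductor-like polarizable continuum model of acetonitrile is 1.4 kcal/mol higher than counted from the separated molecules. The depth of the complex is no sharp number here: in a double-zeta basis close partners borrow each other's basis functions, and that lowers both the complex and the transition state by a few kcal/mol against the separated molecules.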